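The bonds to be made and broken are those of `O=[C:3]1[C@@H:4]2[C:5](C(F)(F)F)=[CH:10][C@H:2]([O:8]1)[CH:11]=[C:1]2C(F)(F)F>>O=[C:3]=[O:8].FC(F)(F)[c:5]1[cH:4][c:1](C(F)(F)F)[cH:11][cH:2][cH:10]1`.

As drawn, from left to right, this step is a retro-Diels-Alder loss of carbon dioxide from the bicyclic adduct of a 2-pyrone and an alkyne.

What is the molecule on the left? It is a bicycle with C4 and C2 as its bridgehead carbons. Three bridges of two atoms join them: C3 and O8 make up the ester bridge, where C3 also carries a doubly bonded oxygen, C5 and C10 make up the second, and C1 and C11 the third, each of these two pairs being joined by a drawn carbon-carbon double bond.

Which bonds are gone on the right? C4-C3 and C2-O8 break, and these two bonds are what tie the ester bridge to the bridgehead carbons.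

What does the ester bridge become? C3 and O8 leave with the unlabelled oxygen as carbon dioxide, the first of the two products, and O8-C3 rises to a double bond.

What is new in the remaining carbons? C4, C5, C10, C2, C11 and C1 make up the benzene ring of the second product. No bond forms between atoms that stood apart on the left, as these six carbons already form a ring there. C4-C5, C4-C1, C10-C2 and C2-C11 gain double-bond character, and C5-C10 and C1-C11 become ring bonds of the benzene ring.

What sits at the reacting atoms? C4 and C2 each carry one hydrogen and are drawn as stereocentres on the left, and on the right they are plain ring carbons. The two trifluoromethyl groups stand on C5 and C1, the ring carbons on either side of C4.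

Both reaction energies are differences between the separate, relaxed molecules of the two sides, product side less reactant side; throughout this class one molecule becomes two; the geometries, the harmonic frequencies and the energies all come from one level, B3LYP-D3(BJ)/def2-SVP in the gas phase.

This step has an electronic reaction energy of -48.5 kcal/mol; with zero-point energy it stands at -50.8 kcal/mol: a correction of -2.3 kcal/mol.

Splitting one molecule into two turns some vibrations into free motion; each vibration holds zero-point energy even at absolute zero, and the product side carries less of that energy.

Across all classes, over 8,144 computed steps in which one molecule becomes two (none larger than 24 non-hydrogen atoms), the corrections have their median at -3.8 kcal/mol; -5.0 kcal/mol to -2.4 kcal/mol holds four in five; a step of an unknown class can go by this: take 3.8 kcal/mol off its electronic reaction energy, give or take 1.4 kcal/mol.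

Narrowed to this class (367 counted steps) the median correction is -2.1 kcal/mol and four in five fall between -2.4 kcal/mol and -1.6 kcal/mol; this step lies inside that range.

To estimate the reaction energy with zero-point energy of a further step of this class, take 2.1 kcal/mol off its electronic reaction energy and allow 0.5 kcal/mol, as far as that range reaches from the median; it is the correction's spread that the margin measures: how accurate the reaction energy is at this level is another matter.

The coarser rule, worked on this step, gives -52.3 kcal/mol where the calculation has -50.8 kcal/mol: 1.5 kcal/mol apart, outside the coarser rule's margin of 1.4 kcal/mol.

Worked with the class's median, -48.5 kcal/mol less 2.1 kcal/mol comes to -50.6 kcal/mol, 0.2 kcal/mol from the computed -50.8 kcal/mol, inside the class's margin of 0.5 kcal/mol; of the two the class's rule lands nearer.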